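The drawn step is `c1c(C[C@@H]2C(=NC(=NC2)N)N)ccc(NC(=O)c2ccc(-[c:7]3[n:3][n:11][c:2]([n:1][n:9]3)C)cc2)c1.[CH:10]1=[CH:5]CC1>>[C@:2]12(C)[C@@H:10]3CC[C@@H:5]3[C@:7](c3ccc(C(Nc4ccc(cc4)C[C@H]4CN=C(N)N=C4N)=O)cc3)([N:9]=[N:1]1)[N:3]=[N:11]2`. In the substrate, C2 carries a methyl group and C7 carries a benzene ring with an amide group at its para position. C2 sits between N11 and N1, and C7 sits between N3 and N9. In the cyclobutene, C5 and C10 are the two alkene carbons, and each bears one hydrogen and one ring methylene. Two new bonds are drawn: C7-C5 forms and C2-C10 forms. In the product, N11-N3 and N9-N1 rise to double bonds, and C5-C10 falls to a single bond.

The reaction is a cycloaddition of an alkene to a tetrazine, as far as the bicycle that still holds nitrogen.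

The forecaster had the structures, the changing bonds, the method and what was asked, and no number. The forecaster reasoned that the four ring nitrogens would give the tetrazine a low-lying acceptor orbital. The forecaster thought that the bent alkene carbons of the cyclobutene would distort easily toward the product geometry, but that this partner would lack the activation of the most reactive ones. It expected the cost of distorting both partners to be only partly repaid at the saddle point, and it expected a positive barrier. The forecaster reasoned that both forming bonds would be long at the saddle point. It reasoned that the methyl group should make C2 slightly less electrophilic, and that the aryl ring on C7 could help carry developing charge. The forecaster expected only mild asynchrony, with C7-C5 slightly shorter than C2-C10. The neural network potential OrbMol v2 supplied coordinates and energies. The potential approximates ωB97M-V/def2-TZVPD. Geometries and energies both carry a correction from a small network trained on like steps at the potential's target DFT level.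

Now the transition state. C2-C10 at the saddle, 2.13 Å, is shorter than C7-C5, 2.18 Å. The blind forecast of 2.21 Å for C7-C5 in the transition structure turned out 0.03 Å too long. On the second new bond, the guess of 2.27 Å for C2-C10 turned out 0.14 Å too long. Set beside these lengths are C7-C5 measuring 1.55 Å at the end of the path and C2-C10 measuring 1.54 Å in the path's last minimum.

How far has each bond changed at the transition state? The charges and the Wiberg bond orders are those of GFN2-xTB. The two new bonds show C7-C5 with a bond order of 0.27 at the saddle and C2-C10 with a bond order of 0.31. The alkene of the cyclobutene shows C5-C10 with a bond order of 1.53. In the tetrazine ring, the nitrogen pairs show N11-N3 with a bond order of 1.54 and N9-N1 with a bond order of 1.54. The ring bonds at C7 show N3-C7 with a bond order of 1.23 and C7-N9 with a bond order of 1.24.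

Next comes the energy. Gas-phase electronic energy is meant, measured from the separated molecules. The reactants face a barrier of 8.1 kcal/mol. The blind forecast of 10.0 kcal/mol for the barrier was 1.9 kcal/mol too high. For the whole step, the calculation finds a -29.7 kcal/mol reaction energy, between the isolated, relaxed molecules of both sides. The barrier rests on one initial conformer.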